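`CC[N+:7](=[CH2:5])[O-:8].O=C(C(F)(F)F)[CH:6]=[CH2:1]`

Notes to self on one nitrone step: the ring of atoms in which the bonds change runs C5, N7, O8, C6, C1, five reacting atoms at the saddle point, in `CC[N+:7](=[CH2:5])[O-:8].O=C(C(F)(F)F)[CH:6]=[CH2:1]>>CC[N:7]1[CH2:5][CH2:1][C@H:6](C(=O)C(F)(F)F)[O:8]1`.

Take the partners one at a time. The nitrone `[CH2:5]=[N+:7]([O-:8])CC` has C5 as a methylene end, doubly bonded to N7. N7 carries the formal plus charge and an ethyl group, and its other neighbour is O8, which carries the formal minus charge and has no further substituent. The alkene `[CH2:1]=[CH:6]C(=O)C(F)(F)F` has C1 as its bare methylene end, doubly bonded to C6. C6 holds one hydrogen and a carbonyl carbon, and that carbonyl carbon holds the trifluoromethyl group. So the ketone sits directly on a reacting atom, and the trifluoromethyl group stands one atom further out. The product is `CCN1CC[C@H](C(=O)C(F)(F)F)O1`.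

As drawn, from left to right, this step is a 1,3-dipolar cycloaddition of a nitrone to an alkene.

Now the bookkeeping, atom by atom. C5-C1 forms between the two methylene ends. O8-C6 forms between the oxygen of the nitrone and the alkene carbon that holds the ketone. C5-N7 drops to a single bond. C1-C6 drops to a single bond. N7 and O8 are joined by a single line on both sides of the arrow, and the formal charges are gone from the drawn product.

Reading the product ring atom by atom gives N7, C5, C1, C6, O8 and back to N7. The two former methylene ends now sit next to each other in that ring, and each still has its two hydrogens. The ethyl group stays on N7, and the ketone with its trifluoromethyl group stays on C6 as a substituent outside the ring. C6 is now a stereocentre, drawn as one configuration, with O8, C1, the carbonyl carbon and its hydrogen around it. The saddle point of this step is endo, with the ketone's carbonyl group s-cis to the reacting C1-C6 double bond. The question for this path is how far C5-C1 and O8-C6 have come at that saddle point.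

A bond's progress is the share made of its change in Wiberg bond order from end to end of the path; the energies, electronic, in the gas phase, at B3LYP-D3(BJ)/def2-SVP, count from the complex of the two partners.

9.8 kcal/mol up to the saddle point, -15.1 kcal/mol from end to end of the path.

At the saddle point C5-C1 measures 2.01 Å (bond order 0.50) and O8-C6 measures 2.40 Å (bond order 0.19).

At the saddle point the two forming bonds have come 34% of their way on the mean; its class, 415 steps computed alike, has a median of 39%, with eight of ten from 30% to 42%: this step lies inside that span.

Halved at the median of their reaction energies, -20.9 kcal/mol, these steps show a median of 37% at the saddle points of the more downhill half and of 41% in the other half: in this class the bonds have come less far at the saddle points of the more downhill steps; this step is of the less downhill half.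

Its class beside two others computed alike, in the order of their median reaction energies; each gives that median and the median of how far the bonds have come at the saddle points: 65 steps of the kind a loss of carbon dioxide from a dioxazolone to an isocyanate (the Lossen type): -46.0 kcal/mol, 45%; this step's own class, 415 steps: -20.9 kcal/mol, 39%; 42 steps of the kind a Chugaev elimination: +2.6 kcal/mol, 45%.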